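The bonds to account for, by their labels, belong to this reaction: `C/[CH:4]=[C:3](\N)[C:6](N)=[C:5](N)N>>C[CH:4]1[C:5](N)(N)[C:6](N)=[C:3]1N`. C5-C4 forms, and it is the one new bond on the board; nothing comes apart in the drawing. C6-C5 drops to a single bond, C3-C4 drops to a single bond, and C6-C3 rises to a double bond. So one connection appears and three others change their order.

Reading along the chain of the reactant, we meet the atoms in the sequence C4, C3, C6, C5, with double bonds at the two outer links and a single bond in the middle. C4 carries a methyl group and a hydrogen. C3 and C6 carry one amino group each, and C5 carries two. In the product those same four carbons make a ring, a cyclobutene, in which C4 and C5 are neighbours. The methyl group stays on C4, both amino groups stay on C5, and the double bond of the ring lies between C3 and C6.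

That leaves us with things to ask, and we write them beside the drawing. How high is the top of the path from this chain to this ring? Does the path run through a single stage, or does it stop at an intermediate on the way? Where along the stretch in which the bonds change does the transition state lie? We leave all three open and walk the path from the reactant end.

Our terms for the board come next. The level is B3LYP-D3(BJ)/def2-SVP in the gas phase and the energies are given in electronic energy, unless something else is named; a barrier is counted from the minimum at the reactant end of the path. Bond orders are Wiberg bond orders in the IAO basis.

The pair of atoms to watch is C4 and C5, the two ends of the chain. We stop at a point on the climb and look at the energy and at the distance between them. 24% into the stretch of the path in which the bonds change, the electronic energy at B3LYP-D3(BJ)/def2-SVP in the gas phase stands at 25.8 kcal/mol above the minimum at the reactant end of the path; C5-C4 is 2.59 Å long (bond order 0.13).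

Now to the top. The calculation gives a 36.7 kcal/mol barrier in electronic energy above the minimum at the reactant end of the path at B3LYP-D3(BJ)/def2-SVP in the gas phase. Beside it stands a 37.6 kcal/mol barrier in electronic energy above the minimum at the reactant end of the path at ωB97M-V/def2-TZVP//B3LYP-D3(BJ)/def2-SVP in the gas phase.

As for the stages, the path has a single stage. Where along the stretch does the top sit? The transition state comes at 62% of the stretch of the path in which the bonds change, and judged by how far the bond changes have come, the transition state is central. We look at the same pair of atoms at that spot. 62% into the stretch of the path in which the bonds change, the electronic energy at B3LYP-D3(BJ)/def2-SVP in the gas phase stands at 36.7 kcal/mol above the minimum at the reactant end of the path; C5-C4 is 2.17 Å long (bond order 0.47). C5-C4 reaches half of its change at 62% of the stretch of the path in which the bonds change.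

Now we move on beyond the top and look at C4 and C5 once more. 76% into the stretch of the path in which the bonds change, the electronic energy at B3LYP-D3(BJ)/def2-SVP in the gas phase stands at 33.8 kcal/mol above the minimum at the reactant end of the path; C5-C4 is 1.95 Å long (bond order 0.68). At 76% of that stretch the path is not yet at its end: the energy there lies 20.5 kcal/mol above the minimum at the product end of the path. Last comes a reaction energy in electronic energy between the minima at the two ends of the path at B3LYP-D3(BJ)/def2-SVP in the gas phase that comes to 13.3 kcal/mol.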